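`C[C:9]#[N+:1][CH-:5]/[C:7](C)=[C:8](/c1ccccc1F)[CH3:3]`

Let us begin with what we can read off the board, atom by atom. C9 carries a methyl group and is triply bonded to N1, which bears the formal positive charge. N1 is joined to C5, a carbon with one hydrogen and the formal negative charge. C5 is attached to C7, which carries a second methyl group and is double-bonded to C8. C8 holds an ortho-fluorophenyl group and the methyl carbon C3, and H3 is one of the hydrogens on C3.

Written out, the reaction is `C[C:9]#[N+:1][CH-:5]/[C:7](C)=[C:8](/c1ccccc1F)[CH3:3]>>C/[CH:9]=[N:1]/[CH:5]=[C:7](/C)[C:8](c1ccccc1F)=[CH2:3]`. The step drawn here, read from left to right, is a [1,6] shift of hydrogen from a methyl group, cis to the dipole on the far carbon of the vinyl group, to the nitrile carbon of a C-vinyl nitrile ylide, giving a 2-azatriene. We see that H3-C3 breaks and H3-C9 forms. In the drawn product, C3-C8 rises to a double bond, C8-C7 drops to a single bond, C7-C5 rises to a double bond, and N1-C9 drops from a triple to a double bond.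

The saddle point and the minima on both sides are optimised at B3LYP-D3(BJ)/def2-SVP, and every other level is a single point on those geometries. How high is this barrier at each level, and how far apart do the levels stand? The setting, unless another is named: electronic energy, B3LYP-D3(BJ)/def2-SVP, the gas phase, with a barrier measured from the reactant at its lowest located minimum. We start from a barrier that comes to 11.3 kcal/mol in electronic energy above the reactant at its lowest located minimum at B3LYP-D3(BJ)/def2-SVP in the gas phase. A change of basis set alone brings a barrier that comes to 12.9 kcal/mol in electronic energy above the reactant at its lowest located minimum at B3LYP-D3(BJ)/def2-TZVP//B3LYP-D3(BJ)/def2-SVP in the gas phase. A second functional on the original basis set gives a barrier that comes to 9.8 kcal/mol in electronic energy above the reactant at its lowest located minimum at PBE0-D3(BJ)/def2-SVP//B3LYP-D3(BJ)/def2-SVP in the gas phase. A third functional on that basis set brings a barrier that comes to 12.0 kcal/mol in electronic energy above the reactant at its lowest located minimum at ωB97X-D/def2-SVP//B3LYP-D3(BJ)/def2-SVP in the gas phase. The last single point, with functional and basis set both different, gives a barrier that comes to 14.7 kcal/mol in electronic energy above the reactant at its lowest located minimum at M06-2X/6-311+G(d,p)//B3LYP-D3(BJ)/def2-SVP in the gas phase.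

Now the reaction energies, in the same order. Between reactant and product we start from a -21.3 kcal/mol reaction energy in electronic energy between the reactant and the product, each at its lowest located minimum at B3LYP-D3(BJ)/def2-SVP in the gas phase. The change of basis set brings a -22.1 kcal/mol reaction energy in electronic energy between the reactant and the product, each at its lowest located minimum at B3LYP-D3(BJ)/def2-TZVP//B3LYP-D3(BJ)/def2-SVP in the gas phase. The second functional gives a -20.8 kcal/mol reaction energy in electronic energy between the reactant and the product, each at its lowest located minimum at PBE0-D3(BJ)/def2-SVP//B3LYP-D3(BJ)/def2-SVP in the gas phase. The third functional brings a -22.9 kcal/mol reaction energy in electronic energy between the reactant and the product, each at its lowest located minimum at ωB97X-D/def2-SVP//B3LYP-D3(BJ)/def2-SVP in the gas phase. The last single point gives a -24.2 kcal/mol reaction energy in electronic energy between the reactant and the product, each at its lowest located minimum at M06-2X/6-311+G(d,p)//B3LYP-D3(BJ)/def2-SVP in the gas phase.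

What separates each barrier from the one at the level of the geometry? We take the basis set again to open: in electronic energy in the gas phase, the change from B3LYP-D3(BJ)/def2-SVP to B3LYP-D3(BJ)/def2-TZVP//B3LYP-D3(BJ)/def2-SVP raises the barrier, counted from the reactant at its lowest located minimum, by 1.6 kcal/mol. For the second functional, in electronic energy in the gas phase, the change from B3LYP-D3(BJ)/def2-SVP to PBE0-D3(BJ)/def2-SVP//B3LYP-D3(BJ)/def2-SVP lowers the barrier, counted from the reactant at its lowest located minimum, by 1.5 kcal/mol. For the third, in electronic energy in the gas phase, the change from B3LYP-D3(BJ)/def2-SVP to ωB97X-D/def2-SVP//B3LYP-D3(BJ)/def2-SVP moves the barrier, counted from the reactant at its lowest located minimum, by 0.7 kcal/mol: the two values count as about the same. And for the last single point, in electronic energy in the gas phase, the change from B3LYP-D3(BJ)/def2-SVP to M06-2X/6-311+G(d,p)//B3LYP-D3(BJ)/def2-SVP raises the barrier, counted from the reactant at its lowest located minimum, by 3.4 kcal/mol.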